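What could the forecaster see, and what could it not? It had the structures, the bonds that change, the level and the medium. It had no energy, no distance and no bond order from the calculation. The reaction as drawn is `Fc1cccc([N:1]=[N+:5]=[N-:3])c1.COC[C:6]#[CH:8]>>COC[c:6]1[n:1](-c2cccc(F)c2)[n:5][n:3][cH:8]1`. As drawn, from left to right, this step is a 1,3-dipolar cycloaddition of an azide to an alkyne. Partner A is `[N-:3]=[N+:5]=[N:1]c1cccc(F)c1`, which bears N1, N3 and N5, and partner B is `[CH:8]#[C:6]COC`, which bears C6 and C8.

What can be read off the drawing alone? N1-C6 forms and N3-C8 forms. The product holds a five-membered ring of three nitrogens and two carbons. The fluorinated aryl ring stays on N1, the methoxymethyl group stands on C6, and C8 carries a hydrogen.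

From there the forecaster had to reason. The forecaster reasoned that neither partner was strongly activated. The fluorine should lower the frontier orbitals of the azide only slightly, and the methoxymethyl group should be unremarkable. So the forecaster expected a barrier typical of an uncatalysed addition. It reasoned that contact between the aryl group on N1 and the group on C6 would push that barrier up a little further. The same contact was thought to burden N1-C6. The forecaster reasoned that the terminal carbon C8 would be the more open site, and that N3-C8 would be the shorter of the two new bonds at the saddle point. The forecaster judged that both distances would still be far from those of the finished ring, and that the alkyne would be only mildly bent. It concluded that the transition state would be early.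

What has to be settled, and in what order? The first question is how many stages the path has. The path has a single stage. Before any cost can be named, the terms need fixing: unless something else is named, an energy here is an enthalpy at PBE0-D3(BJ)/def2-TZVP on geometries from B3LYP-D3(BJ)/def2-SVP in the gas phase and a barrier is counted from the separated molecules.

What does each partner pay to reach the shape of the saddle point? The electronic distortion energy of partner A at B3LYP-D3(BJ)/def2-SVP in the gas phase, 19.4 kcal/mol, is larger than that of partner B, 7.6 kcal/mol. What comes back once the two distorted partners meet? Their contact brings an electronic interaction energy of -14.3 kcal/mol between the two distorted partners at the transition state at B3LYP-D3(BJ)/def2-SVP in the gas phase. The balance can be checked: the 19.4 kcal/mol of electronic energy to distort partner A, the 7.6 kcal/mol of electronic energy to distort partner B and the electronic interaction energy of -14.3 kcal/mol between them add up to the barrier of 12.7 kcal/mol in electronic energy above the separated molecules at B3LYP-D3(BJ)/def2-SVP in the gas phase. How high is the climb? The climb comes out as a barrier of 15.8 kcal/mol in enthalpy above the separated molecules at PBE0-D3(BJ)/def2-TZVP//B3LYP-D3(BJ)/def2-SVP in the gas phase. The blind forecast of 25.0 kcal/mol for the barrier in enthalpy above the separated molecules at PBE0-D3(BJ)/def2-TZVP//B3LYP-D3(BJ)/def2-SVP in the gas phase was 9.2 kcal/mol too high. Between the two sides of the drawn reaction stands a -71.9 kcal/mol reaction energy in enthalpy between the separate, relaxed molecules of the two sides at PBE0-D3(BJ)/def2-TZVP//B3LYP-D3(BJ)/def2-SVP in the gas phase.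

Now the geometry, one new bond at a time. The optimised structure has an N1-C6 distance of 2.27 Å at the transition state. The forecast of 2.30 Å for N1-C6 was 0.03 Å too long, which counts as a hit. For the second new bond the same structure has an N3-C8 distance of 2.07 Å. The forecast of 2.18 Å for N3-C8 was 0.11 Å too long, which counts as a hit.

What are these distances on their way to? The ring in the calculation ends with an N1-C6 distance of 1.37 Å at the product end of the path and an N3-C8 distance of 1.36 Å. A distance alone is a poor gauge of bonding, so a second measure is needed. For that measure, the charges are IAO charges and the bond orders are of Wiberg's kind, in the IAO basis, at B3LYP-D3(BJ)/def2-SVP.

Has charge moved on the atoms that meet? The calculation sets a charge of -0.25 e on N1 at the reactant end of the path beside a charge of -0.19 e on N1 at the transition state. Its partner atom has a charge of -0.05 e on C6 at the reactant end of the path beside a charge of -0.01 e on C6 at the transition state. At the other end of the azide stands a charge of -0.16 e on N3 at the reactant end of the path beside a charge of -0.13 e on N3 at the transition state. The terminal carbon has a charge of -0.23 e on C8 at the reactant end of the path beside a charge of -0.21 e on C8 at the transition state.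

And the bonding itself? The saddle point carries a bond order of 0.24 for N1-C6 and a bond order of 0.35 for N3-C8. Among the bonds already present in the partners, it carries a bond order of 2.10 for N5-N3 and a bond order of 2.51 for C6-C8. How far have the two new bonds come? N1-C6 has covered 20% of the way to its product bond order, and N3-C8 has covered 26% of the way to its product bond order. On average the two forming bonds stand at 23% of their change in bond order.

Where on the path does that place the saddle point? The blind forecast that the transition state would be early holds: this is an early transition state.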